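The drawn structures, `O=c1cc(-c2ccc([CH:3]=[O:4])cc2)nc2ccccn12.Cc1cc(C)c(N2N=C3CCCN3[C:6]2)c(C)c1.CO>>Cc1cc(C)c(-[n+]2nc3n([c:6]2[C@H:3](c2ccc(-c4cc(=O)n5ccccc5n4)cc2)[O-:4])CCC3)c(C)c1.CO`, hold two reacting carbons. C3 is an aldehyde carbon: it carries O4 by a double bond, one hydrogen, and a benzene ring whose para position bears a fused bicyclic ring system with a ring carbonyl group. C6 is the two-coordinate carbon of the mesityltriazolylidene, flanked by two nitrogens: one bears the mesityl group, and the other is shared with a second ring. The mesityl group carries methyl groups at both ortho positions and at the para position. The carbene's ring has five members, and the ring fused to it has five members too, three of them methylene groups. Methanol stands unchanged on both sides of the equation. C3-C6 forms, and O4-C3 becomes single. The product is drawn with a positive charge on the nitrogen bearing the mesityl group and a negative charge on O4. The step is an addition of an N-heterocyclic carbene to an aldehyde, with methanol beside the oxygen.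

How far apart are C3 and C6 at the saddle point, and how much double-bond character remains in O4-C3? How high is the barrier, and where does the step finish? The calculation shows C3-C6 at 2.05 Å at the saddle and C3-C6 measuring 1.55 Å in the path's last minimum. Throughout, the Wiberg bond orders were taken from GFN2-xTB. The forming bond and the carbonyl bond carry a C3-C6 bond order of 0.39 at the transition state and an O4-C3 bond order of 1.55.

Now the energy. In this text, energies are gas-phase free energy (low modes after Grimme, 298 K, 1 atm), counted from the starting minimum; at the start of the path the molecules form one complex. The source of both geometries and energies is OrbMol v2 (a neural network potential). The potential approximates ωB97M-V with def2-TZVPD. Electronic energies were corrected by a small network trained on related steps at the potential's target DFT level. This step carries a 5.2 kcal/mol barrier. It closes with an energy change of -1.7 kcal/mol between the minima at either end, the products staying together as one complex. One conformer and arrangement of the partners was followed, and a lower one may exist. Not drawn is a hydrogen bond at all three points, from a hydroxyl hydrogen of the methanol to O4. The correction enters the electronic energy only, and the thermal terms are the potential's own.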